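An isopropyl group and a methyl group sit next to the reacting atoms in `CC(C)[C@@H]1[C@@H](C)[C@H:8]2[C:3](=O)[O:6][C@@H:5]1[CH:4]=[CH:1]2>>O=[C:3]=[O:6].CC(C)[C@@H]1[C@@H](C)[CH:8]=[CH:1][CH:4]=[CH:5]1`. The isopropyl group stands on the ring carbon joined to C5, and the methyl group stands on the neighbouring ring carbon, which is joined to C8. The reactant is a cyclic ester: C8 bears the carbonyl carbon C3, and C3 is bonded through the ester oxygen O6 to C5. C8 and C5 each carry one hydrogen. C8 is also bonded to C1 and C5 to C4, and C1 and C4 share a double bond. Two bonds break in this step. C8-C3 breaks at one end of the ester link and C5-O6 breaks at the other, which releases C3 with its two oxygens as carbon dioxide, in which O6-C3 rises to a double bond. In the carbon framework, C8-C1 rises to a double bond, C4-C5 rises to a double bond, and C1-C4 drops to a single bond. The hydrocarbon product is a six-membered carbon ring holding two double bonds.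

For this reaction's class there is a card (a summary in numbers, counted over reactions of one class), made from 42 reactions that we computed ourselves; as drawn, each is a retro-Diels-Alder loss of carbon dioxide from the bicyclic adduct of a 2-pyrone and an alkene; without exception they start from the adduct of a 2-pyrone and an (E)-1,2-disubstituted alkene. Energies are electronic energies at ωB97M-V/def2-TZVP//B3LYP-D3(BJ)/def2-SVP in the gas phase; a barrier counts from the minimum at the reactant end of the path. The barriers on the card centre on a median of 38.3 kcal/mol and, for eight of ten, stay between 35.5 kcal/mol and 39.2 kcal/mol. As an estimate for a member left out, the median of the others has a mean absolute error of 1.2 kcal/mol; for 76% of the members it lies within two kcal/mol. Made without this reaction, the estimate is 38.3 kcal/mol. This reaction's calculated barrier is 37.5 kcal/mol. Among the card's barriers this one lies inside the span that holds eight of ten. The estimate is 0.8 kcal/mol too high; this miss is smaller than the card's mean error, 1.2 kcal/mol. At the saddle point, C8-C3 spans 1.77 Å to 1.89 Å over the card's middle eight tenths, is estimated at 1.79 Å and calculated at 1.77 Å; C5-O6 spans 2.08 Å to 2.22 Å over the card's middle eight tenths, is estimated at 2.18 Å and calculated at 2.21 Å.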